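Which bonds have to be made and broken in `C[S@:4](=[N:8]C(=O)C1CC1)[C:3](C)(C)[CH3:2]>>C[S:4][NH:8]C(=O)C1CC1.C[C:3](C)=[CH2:2]`, and how does this step stand in its class?

The step drawn here, read from left to right, is a syn elimination of a sulfilimine over five centres, the nitrogen taking the beta hydrogen, giving an alkene and a sulfenamide.

H2-N8 has to be made, and H2-C2 and C3-S4 have to be broken. On the left stands one molecule, the sulfilimine `C[S@:4](=[N:8]C(=O)C1CC1)[C:3](C)(C)[CH3:2]`. Its sulfur S4 is drawn as a stereocentre and bears three partners: a methyl group, the carbon C3 and, through a double bond, the nitrogen N8. C3 bears three methyl groups; C2 is the carbon of one of them, and H2 is one of the hydrogens on C2. N8 carries a carbonyl group. The carbon of that carbonyl group is joined to a cyclopropane ring of three carbons. No atom carries a formal charge as drawn. On the right stand two molecules. The sulfenamide `C[S:4][NH:8]C(=O)C1CC1` has S4 with a methyl group and a single bond to N8, and N8 carries the former H2 beside the carbonyl group. The alkene `[CH2:2]=[C:3](C)C` consists of C2 and C3, with two methyl groups on C3. C2-C3 rises to a double bond, and C2 is a methylene end with two hydrogens.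

One set of geometries, optimised at B3LYP-D3(BJ)/def2-SVP, serves both levels; each reaction energy is taken between the separate, relaxed molecules of the two sides; all energies are electronic energies in the gas phase.

The reaction energy of this step is -3.1 kcal/mol at B3LYP-D3(BJ)/def2-SVP, -1.1 kcal/mol at B3LYP-D3(BJ)/def2-TZVP: a shift of +2.0 kcal/mol.

Over 95 counted steps of this class, the median shift is +3.6 kcal/mol, with eight of ten between +2.5 kcal/mol and +4.8 kcal/mol; among those counted, this step lies under that span.

For a further step in this class, the class's rule gives that step's reaction energy at B3LYP-D3(BJ)/def2-TZVP as the one at B3LYP-D3(BJ)/def2-SVP plus 3.6 kcal/mol; 1.2 kcal/mol is the margin, that span's farthest reach from its median; the margin is on the shift between the two levels alone, not on how accurate either level is.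

Applied to this step, the rule turns -3.1 kcal/mol into 0.5 kcal/mol (plus 3.6 kcal/mol); at B3LYP-D3(BJ)/def2-TZVP the calculation gives -1.1 kcal/mol, a gap of 1.6 kcal/mol, outside the margin; without the median shift the two values lie 2.0 kcal/mol apart.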